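Let us begin with what stands on the board. In `C[CH2:1][OH:8]`, C1 carries a methyl group, H1 and the oxygen O8, and O8 carries H8. In `Fc1cccc([C:4](C(F)(F)F)=[O:2])c1`, C4 carries a trifluoromethyl group, a benzene ring with a fluorine on it, and O2. The whole reaction as drawn is `C[CH2:1][OH:8].Fc1cccc([C:4](C(F)(F)F)=[O:2])c1>>C[CH:1]=[O:8].Fc1cccc([C@H:4](C(F)(F)F)[OH:2])c1`. As drawn, from left to right, this step is an uncatalysed transfer of two hydrogens from an alcohol to a carbonyl group. Reading the two sides against each other, H1-C1 breaks and H1-C4 forms, while O8-H8 breaks and H8-O2 forms. C1-O8 rises to a double bond and C4-O2 drops to a single bond.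

So we have one saddle point to think about. How high is its barrier, and what happens to that number when we name another kind of energy, another level or another medium?

We need a convention. Here, unless something else is named, an energy here is an electronic energy at ωB97M-V/def2-TZVP on geometries from B3LYP-D3(BJ)/def2-SVP in the gas phase and a barrier is counted from the separated molecules. On that footing, the saddle point has a barrier of 26.3 kcal/mol in electronic energy above the separated molecules at ωB97M-V/def2-TZVP//B3LYP-D3(BJ)/def2-SVP in the gas phase.

Now we go through the kinds of energy, one at a time. With zero-point energy included, we have a barrier of 23.0 kcal/mol in electronic energy with zero-point energy above the separated molecules at ωB97M-V/def2-TZVP//B3LYP-D3(BJ)/def2-SVP in the gas phase. Enthalpy brings us to a barrier of 22.3 kcal/mol in enthalpy above the separated molecules at ωB97M-V/def2-TZVP//B3LYP-D3(BJ)/def2-SVP in the gas phase. The free energy of activation is the difference in Gibbs free energy between the transition state and the starting molecules, the quantity that enters the rate constant. In the harmonic treatment, the calculation gives a barrier of 35.5 kcal/mol in free energy (harmonic, 1 atm) above the separated molecules at ωB97M-V/def2-TZVP//B3LYP-D3(BJ)/def2-SVP in the gas phase. Treating the low modes after Grimme, we write a barrier of 36.3 kcal/mol in free energy (low modes after Grimme, 1 atm) above the separated molecules at ωB97M-V/def2-TZVP//B3LYP-D3(BJ)/def2-SVP in the gas phase. A change of standard state then brings us to a barrier of 33.6 kcal/mol in free energy (harmonic, 1 M) above the separated molecules at ωB97M-V/def2-TZVP//B3LYP-D3(BJ)/def2-SVP in the gas phase. For the low modes after Grimme, the same change brings a barrier of 34.4 kcal/mol in free energy (low modes after Grimme, 1 M) above the separated molecules at ωB97M-V/def2-TZVP//B3LYP-D3(BJ)/def2-SVP in the gas phase.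

Next we hold the structures still and change the method. Keeping the structures of the saddle point and of the minima on both sides as B3LYP-D3(BJ)/def2-SVP gave them, the barrier in electronic energy above the separated molecules in the gas phase is 17.1 kcal/mol at B3LYP-D3(BJ)/def2-SVP, 26.5 kcal/mol at B3LYP/6-31G(d), 25.5 kcal/mol at M06-2X/def2-TZVP, 14.8 kcal/mol at PBE0-D3(BJ)/def2-SVP and 26.3 kcal/mol at ωB97M-V/def2-TZVP. Let us take the shifts one by one. In electronic energy in the gas phase, the change from B3LYP-D3(BJ)/def2-SVP to B3LYP/6-31G(d)//B3LYP-D3(BJ)/def2-SVP raises the barrier, counted from the separated molecules, by 9.4 kcal/mol. In electronic energy in the gas phase, the change from B3LYP-D3(BJ)/def2-SVP to M06-2X/def2-TZVP//B3LYP-D3(BJ)/def2-SVP raises the barrier, counted from the separated molecules, by 8.4 kcal/mol. In electronic energy in the gas phase, the change from B3LYP-D3(BJ)/def2-SVP to PBE0-D3(BJ)/def2-SVP//B3LYP-D3(BJ)/def2-SVP lowers the barrier, counted from the separated molecules, by 2.3 kcal/mol.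

Last come the continuum solvents. The barrier, counted from the separated molecules, rises by 2.2 kcal/mol on the way from the gas phase into a conductor-like polarizable continuum model of acetonitrile, at B3LYP-D3(BJ)/def2-SVP, in electronic energy. With the second model of that solvent, the barrier, counted from the separated molecules, rises by 1.5 kcal/mol on the way from the gas phase into the SMD (solvation model based on density) continuum model of acetonitrile, at B3LYP-D3(BJ)/def2-SVP, in electronic energy. For the other solvent, the barrier, counted from the separated molecules, rises by 1.3 kcal/mol on the way from the gas phase into a conductor-like polarizable continuum model of toluene, at B3LYP-D3(BJ)/def2-SVP, in electronic energy. Its second model completes the set: the barrier, counted from the separated molecules, rises by 1.1 kcal/mol on the way from the gas phase into the SMD (solvation model based on density) continuum model of toluene, at B3LYP-D3(BJ)/def2-SVP, in electronic energy.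

Where does the step lead? The path ends with a reaction energy that comes to -3.2 kcal/mol in electronic energy between the minima at the two ends of the path at B3LYP-D3(BJ)/def2-SVP in the gas phase. We also write down a reaction energy that comes to -6.1 kcal/mol in electronic energy between the minima at the two ends of the path at ωB97M-V/def2-TZVP//B3LYP-D3(BJ)/def2-SVP in the gas phase.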